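In `c1ccc(/[C:7](=[CH:6]/[CH:3]=[CH2:5])[CH:9]=[CH2:8])cc1>>c1ccc([C:7]2=[CH:9][CH2:8][CH2:5][CH:3]=[CH:6]2)cc1`, the bond to be made is C5-C8, and the double bonds to be undone are C5-C3, C6-C7 and C9-C8. As drawn, from left to right, this step is a 6 pi electrocyclic ring closure.

The starting material is an open chain of six carbons, read along the backbone as C5, C3, C6, C7, C9, C8, with three double bonds separated by two single bonds. The two ends of the chain, C5 and C8, are methylene ends with two hydrogens each and nothing else on them. C3, C6 and C9 carry one hydrogen apiece. The one substituent in the molecule is the phenyl group. It stands on C7, an inner carbon of the chain and one of the two carbons of the central double bond, and neither C5 nor C8 bears it. The drawn geometry of C6-C7 puts C3 and C9 on the same side of that double bond, with the phenyl group across from C3. The phenyl ring stays out of the list of bonds that change, and so does its link to C7.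

C5-C8 forms and closes the chain on itself. C3-C6 rises to a double bond, and so does C7-C9. C5-C3, C6-C7 and C9-C8 each drops to a single bond. The product is a six-membered carbon ring, an isomer of the starting material. C5 and C8 are now neighbouring ring methylene groups, and C7 bears the phenyl group on the new double bond to C9.

Counted from the reactant at its lowest located minimum: electronic energies, gas phase, geometries from B3LYP-D3(BJ)/def2-SVP throughout. The barrier of this step: 26.8 kcal/mol at B3LYP-D3(BJ)/def2-SVP; 29.3 kcal/mol at ωB97M-V/def2-TZVP; the move, +2.5 kcal/mol. For that change the class's median is +1.8 kcal/mol over 171 steps computed alike; eight of ten lie between +1.0 kcal/mol and +3.1 kcal/mol; this step lies inside that span. For a next step of this class computed alike: add the class's median to the barrier at B3LYP-D3(BJ)/def2-SVP and allow for 1.3 kcal/mol: so near the sum came to the barrier at ωB97M-V/def2-TZVP in eight of ten or more of these steps. This step's own sum, 28.6 kcal/mol, misses its barrier at ωB97M-V/def2-TZVP by 0.7 kcal/mol: within the allowance.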